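`O=[N+]([O-])c1cccc(-[c:2]2[n:7][n:8][cH:3][n:11][n:4]2)c1.C[C:10]#[CH:1]>>C[C:10]1=[CH:1][C@:2]2(c3cccc([N+](=O)[O-])c3)[N:7]=[N:8][C@H:3]1[N:11]=[N:4]2`

`Br[c:2]1[n:7][n:8][cH:3][n:11][n:4]1.C[C:10]#[CH:1]>>C[C:10]1=[CH:1][C@:2]2(Br)[N:7]=[N:8][C@H:3]1[N:11]=[N:4]2`

The pair shown is made of two reactions of a single class: each time, from left to right as drawn, a Diels-Alder reaction of an azine with an alkyne.

Both reactions have the same alkyne, propyne, on the left-hand side: its triple bond joins C1, which carries hydrogen, to C10, which carries the methyl group. Its partner in both is a six-membered ring of four nitrogen atoms and two carbon atoms, in the sequence C2, N7, N8, C3, N11, N4, with hydrogen on C3. The right-hand side of each reaction is one bicyclic molecule. C2 and C3 are its bridgeheads, linked by three bridges of two atoms each: N7-N8, N4-N11 and C1-C10. Two bonds are new on the right-hand side, C2-C1 and C3-C10, and no bond between two atoms is gone. C1-C10, triple on the left-hand side, is a double bond on the right-hand side. N4-N11 and N7-N8 each rises to a double bond. C2-N4, C2-N7, N8-C3 and N11-C3 each drops to a single bond.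

The group changed from one member to the other is the one on C2. In the bromo member it is a bromine atom bound directly to C2. In the 3-nitrophenyl member it is a phenyl ring bound to C2 through one ring carbon, with the nitro group at the meta position of that ring, further off from the atoms whose bonds change. On both sides of each reaction the group stands on C2, an atom whose bonds change: a ring atom on the left-hand side, a bridgehead on the right-hand side.

Reaction energies are ranked with their signs, the more negative being the lower, and not ranked at 1.0 kcal/mol or less apart; a reaction energy is, for both members, the difference between the separate, relaxed molecules of the two sides, left-hand side subtracted from right-hand side; what is compared throughout is the electronic reaction energy at B3LYP-D3(BJ)/def2-SVP; the same structures, those optimised in the gas phase, are used in both media. The 3-nitrophenyl member's reaction energy in the gas phase amounts to -35.6 kcal/mol, the bromo member's to -39.5 kcal/mol; the two differ by 3.9 kcal/mol, with the bromo member the lower. The reaction energies in a conductor-like polarizable continuum model of acetonitrile are -32.8 kcal/mol (the 3-nitrophenyl member) and -36.7 kcal/mol (the bromo member); the two differ by 3.9 kcal/mol, with the bromo member the lower. On paper, the bromo member's reaction forwards and the 3-nitrophenyl member's backwards add up to an exchange, whose energy is the bromo member's reaction energy less the 3-nitrophenyl member's. Putting the conductor-like model of acetonitrile in place of the gas phase shifts the 3-nitrophenyl member's reaction energy by +2.8 kcal/mol and the bromo member's by +2.8 kcal/mol; the difference is -3.9 kcal/mol both times: unchanged to the tenth. Within the class (100 counted pairs from 84 reactions), signs aside, the median is 3.2 kcal/mol for a reaction energy's shift and 0.4 kcal/mol for a difference's change, and 0.7 kcal/mol bounds the change in eight pairs out of ten; a lower member is named in the gas phase in 82 pairs; in the conductor-like model of acetonitrile that member stays lower in 74, gives way in none, and the call is too close in 8; the pairs counted for the class include this pair. Given a further pair from this class, take the difference as it stands in the gas phase and use that value in the conductor-like model of acetonitrile: eight pairs out of ten stay within 0.7 kcal/mol; the lower member stays the lower in 74 of 82 pairs that can be ranked; single reaction energies are shifted at least twice as much, 3.2 kcal/mol against 0.4 kcal/mol in the median; the accuracy of the continuum model is not what these counts test. In this pair the difference is the same to the tenth at both settings, within the rule's 0.7 kcal/mol; the bromo member stays the lower member, in the gas phase and in the conductor-like model of acetonitrile.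

How often such an estimate holds was counted on some computed cases of the class; for further cases it may hold less often.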